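`CC(=O)O[C:9]1=[C:2](C#N)[C:3](=[O:7])[C:10](=[O:8])[O:6]1>>CC(=O)O[C:9]([C:2](C#N)=[C:3]=[O:7])=[O:6].[C-:10]#[O+:8]`

`CCC[C:9]1=[C:2](C#N)[C:3](=[O:7])[C:10](=[O:8])[O:6]1>>CCC[C:9]([C:2](C#N)=[C:3]=[O:7])=[O:6].[C-:10]#[O+:8]`

Each of the two reactions drawn here, read from left to right, is a loss of carbon monoxide from a furan-2,3-dione to an alpha-oxoketene.

One group separates the two structures: C9 bears an acetoxy group in the acetoxy member and a propyl group in the propyl member. Each reactant is a five-membered ring of four carbon atoms and one oxygen atom. From the ring oxygen O6 the ring runs to C9, which is double-bonded to C2; C2 bears a cyano group and is joined to the carbonyl carbon C3 with its oxygen O7; C3 is joined to the carbonyl carbon C10 with its oxygen O8, and C10 closes the ring at O6. In both members two bonds break, O6-C10 and C10-C3, and none forms. O6-C9 rises to a double bond, C2-C9 drops to a single bond, C3-C2 rises to a double bond, and C10-O8 rises to a triple bond, so the ring opens to a chain. The changed group sits on C9, which neither breaking bond touches; C9 is bonded to O6, an end of O6-C10. One product is the alpha-oxoketene: C9, now a carbonyl carbon with O6 as its oxygen, still bears the changed group and is joined to C2, which carries the cyano group and the ketene unit of C3 and O7. The other product, the same for both members, is carbon monoxide, made of C10 and O8.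

A gap is called only where it is larger than 1.0 kcal/mol; for either member a barrier is the height above the reactant at its lowest located minimum; the geometries come from B3LYP-D3(BJ)/def2-SVP for both levels; all barriers here are electronic energies in the gas phase. At B3LYP-D3(BJ)/def2-SVP the calculation gives 19.7 kcal/mol for the acetoxy member and 28.5 kcal/mol for the propyl member; the gap is 8.8 kcal/mol, and the lower barrier is the acetoxy member's. The acetoxy member comes to a barrier of 16.4 kcal/mol at B3LYP-D3(BJ)/def2-TZVP, the propyl member to one of 24.6 kcal/mol; the acetoxy member's is the lower by 8.2 kcal/mol. Going from B3LYP-D3(BJ)/def2-SVP to B3LYP-D3(BJ)/def2-TZVP, the barrier of the acetoxy member moves by -3.3 kcal/mol, that of the propyl member by -3.9 kcal/mol; with its sign, as the propyl member's barrier less the acetoxy member's, the gap reads +8.8 kcal/mol and then +8.2 kcal/mol: a move of 0.6 kcal/mol. Across 391 counted pairs of 284 reactions in this class, a single barrier moves by a median of 3.5 kcal/mol, the gap of a pair by a median of 0.2 kcal/mol, signs left aside; eight of ten gaps stay within 0.7 kcal/mol; of the 226 pairs with a called gap at B3LYP-D3(BJ)/def2-SVP the order is the same at B3LYP-D3(BJ)/def2-TZVP for 209, the other way round for none and too close to call for 17; this pair is one of those counted. Where a further pair of the class comes in, the gap at B3LYP-D3(BJ)/def2-SVP stands for the gap at B3LYP-D3(BJ)/def2-TZVP, give or take 0.7 kcal/mol in eight cases of ten; the barriers themselves move at least twice as far: 3.5 kcal/mol in the median against 0.2 kcal/mol; these numbers are on the change of level alone, not on how true either level is. This pair's own move of the gap, 0.6 kcal/mol, lies within the 0.7 kcal/mol that covers eight cases of ten; the acetoxy member has the lower barrier at B3LYP-D3(BJ)/def2-SVP and at B3LYP-D3(BJ)/def2-TZVP alike: the order holds.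

How often such an estimate holds was counted on some computed cases of the class; for further cases it may hold less often.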